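For the step `CC(C)O[C:6]1=[CH:7][CH2:4][S:3][CH:1]=[CH:9]1>>CC(C)O/[C:6]([CH:7]=[CH2:4])=[CH:9]/[CH:1]=[S:3]`, how high is the barrier, and what does that number depend on?

As drawn, the isopropoxy group sits on C6, which is double-bonded to C7. C7 is bonded to the methylene carbon C4, and C4 is bonded to S3. S3 is bonded to C1, C1 is double-bonded to C9, and C9 is bonded to C6, so the ring has six atoms. In the product, S3-C4 breaks. S3-C1 rises to a double bond, C4-C7 rises to a double bond and C6-C9 rises to a double bond. C7-C6 drops to a single bond and C9-C1 drops to a single bond. The step drawn here, read from left to right, is a six-electron ring opening of a 2H-thiopyran, in which the bond from sulfur to the saturated ring carbon breaks, to an open-chain thiocarbonyl compound with a cis middle double bond.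

From the structures alone, the forecaster reasoned that the reactant would give up a good carbon-sulfur single bond and a carbon-carbon double bond in exchange for a carbon-carbon double bond and a carbon-sulfur double bond. The forecaster thought that a thiocarbonyl pi bond would be weak because overlap between carbon and sulfur would be poor. It expected the open chain to be a high-energy species and the ring-closed form to be the sink. The isopropoxy group should not tip that balance much. The conjugation of the open chain should recover some energy but should not compensate for the weak thiocarbonyl. The forecaster concluded that the opening would be clearly uphill. It argued that the barrier would have to exceed the reaction energy.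

How high is the saddle point, then? Unless the sentence names something else, read every energy as electronic energy at ωB97M-V/def2-TZVP on geometries from B3LYP-D3(BJ)/def2-SVP in the gas phase and every barrier as measured from the reactant at its lowest located minimum. The calculation gives a barrier of 27.5 kcal/mol at ωB97M-V/def2-TZVP//B3LYP-D3(BJ)/def2-SVP in the gas phase, in electronic energy, above the reactant at its lowest located minimum. The blind forecast of 36.0 kcal/mol for the barrier in electronic energy above the reactant at its lowest located minimum at ωB97M-V/def2-TZVP//B3LYP-D3(BJ)/def2-SVP in the gas phase proved 8.5 kcal/mol too high.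

That figure is bare electronic energy, and the other kinds of energy refer to the same saddle point. With zero-point energy included, the step has a barrier of 26.3 kcal/mol at ωB97M-V/def2-TZVP//B3LYP-D3(BJ)/def2-SVP in the gas phase, in electronic energy with zero-point energy, above the reactant at its lowest located minimum. The enthalpy version is a barrier of 26.3 kcal/mol at ωB97M-V/def2-TZVP//B3LYP-D3(BJ)/def2-SVP in the gas phase, in enthalpy, above the reactant at its lowest located minimum. The quantity that a rate expression takes is the difference between the saddle point and the reactant with thermal and entropy terms included. The harmonic treatment gives a barrier of 26.2 kcal/mol at ωB97M-V/def2-TZVP//B3LYP-D3(BJ)/def2-SVP in the gas phase, in free energy (harmonic, 1 atm), above the reactant at its lowest located minimum. The treatment of the low modes after Grimme gives a barrier of 26.2 kcal/mol at ωB97M-V/def2-TZVP//B3LYP-D3(BJ)/def2-SVP in the gas phase, in free energy (low modes after Grimme, 1 atm), above the reactant at its lowest located minimum. The other standard state gives a barrier of 26.2 kcal/mol at ωB97M-V/def2-TZVP//B3LYP-D3(BJ)/def2-SVP in the gas phase, in free energy (harmonic, 1 M), above the reactant at its lowest located minimum and a barrier of 26.2 kcal/mol at ωB97M-V/def2-TZVP//B3LYP-D3(BJ)/def2-SVP in the gas phase, in free energy (low modes after Grimme, 1 M), above the reactant at its lowest located minimum. Going from electronic energy to free energy (harmonic, 1 atm) at B3LYP-D3(BJ)/def2-SVP in the gas phase lowers the barrier, counted from the reactant at its lowest located minimum, by 1.3 kcal/mol.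

The level of theory is the next thing to vary, on unchanged structures. Level after level on the same structures (the saddle point and the minima on both sides, from B3LYP-D3(BJ)/def2-SVP), the barrier in electronic energy above the reactant at its lowest located minimum in the gas phase reads 19.4 kcal/mol at B3LYP-D3(BJ)/def2-SVP, 25.5 kcal/mol at M06-2X/6-31G(d), 24.9 kcal/mol at PBE0-D3(BJ)/def2-TZVP, 26.4 kcal/mol at ωB97X-D/def2-TZVP and 27.5 kcal/mol at ωB97M-V/def2-TZVP. Going from B3LYP-D3(BJ)/def2-SVP to M06-2X/6-31G(d)//B3LYP-D3(BJ)/def2-SVP, in electronic energy in the gas phase, raises the barrier, counted from the reactant at its lowest located minimum, by 6.1 kcal/mol, while going from B3LYP-D3(BJ)/def2-SVP to PBE0-D3(BJ)/def2-TZVP//B3LYP-D3(BJ)/def2-SVP, in electronic energy in the gas phase, raises the barrier, counted from the reactant at its lowest located minimum, by 5.5 kcal/mol. Likewise, going from B3LYP-D3(BJ)/def2-SVP to ωB97X-D/def2-TZVP//B3LYP-D3(BJ)/def2-SVP, in electronic energy in the gas phase, raises the barrier, counted from the reactant at its lowest located minimum, by 7.0 kcal/mol.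

Where does the step lead? The path ends with a 24.6 kcal/mol reaction energy at ωB97M-V/def2-TZVP//B3LYP-D3(BJ)/def2-SVP in the gas phase, in electronic energy, between the minima at the two ends of the path. The calculation also reports an 18.2 kcal/mol reaction energy at B3LYP-D3(BJ)/def2-SVP in the gas phase, in electronic energy, between the minima at the two ends of the path. The opening has a 14.7 kcal/mol reaction energy at ωB97M-V/def2-TZVP//B3LYP-D3(BJ)/def2-SVP in the gas phase, in electronic energy, between the reactant and the product, each at its lowest located minimum. The blind forecast of 17.0 kcal/mol for the reaction energy in electronic energy between the reactant and the product, each at its lowest located minimum at ωB97M-V/def2-TZVP//B3LYP-D3(BJ)/def2-SVP in the gas phase proved 2.3 kcal/mol too high.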